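In `C[c:9]1[cH:4][cH:6][c:3](C)o1`, methyl groups sit on C3 and C9, the two ring carbons bonded to the ring oxygen, and C6 and C4 each carry a hydrogen. In `[O:8]=[CH:5]Cc1ccco1`, C5 is the aldehyde carbon: it bears a double bond to O8, one hydrogen and a methylene group that leads to a second furan ring. The step as drawn is `C[c:9]1o[c:3](C)[cH:6][cH:4]1.c1coc(C[CH:5]=[O:8])c1>>C[C@@:9]12O[C@@:3](C)([CH:6]=[CH:4]1)[O:8][C@H:5]2Cc1ccco1`. As drawn, from left to right, this step is a hetero-Diels-Alder reaction of a diene with a heterodienophile. C9-C5 and C3-O8 are the new bonds. C5-O8 drops to a single bond, C9-C4 and C6-C3 each drop to a single bond, and C4-C6 rises to a double bond. The product `C[C@@:3]12[CH:6]=[CH:4][C@@:9](C)(O1)[C@H:5](Cc1ccco1)[O:8]2` has the methyl groups on its two bridgehead carbons, C3 and C9. At the transition state the reacting atoms form a ring of six atoms, in the endo form.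

The forecaster reasoned that the furan must give up its ring stabilization at the transition state. It judged the aldehyde carbonyl a weak partner because no conjugating electron-withdrawing group stands on it. The two methyl groups on the diene should help only a little. The forecaster concluded that these costs should set the height of the barrier. For the reaction energy, two sigma bonds in place of two pi bonds should favour the product. The forecaster thought that the lost ring stabilization and the acetal carbon-oxygen bond would pay back part of that gain. It expected a net release of energy in the end.

What does the calculation say of the climb? For all that comes now, the level is ωB97M-V/def2-TZVP//B3LYP-D3(BJ)/def2-SVP in the gas phase, the energies are given in electronic energy and a barrier is counted from the separated molecules, unless something else is named. The saddle point lies at a barrier of 17.8 kcal/mol above the separated molecules, in electronic energy at ωB97M-V/def2-TZVP//B3LYP-D3(BJ)/def2-SVP in the gas phase. On the height of that climb, the blind forecast of 28.0 kcal/mol for the barrier in electronic energy above the separated molecules at ωB97M-V/def2-TZVP//B3LYP-D3(BJ)/def2-SVP in the gas phase turned out 10.2 kcal/mol too high. Zero-point energy comes in with a barrier of 19.7 kcal/mol above the separated molecules, in electronic energy with zero-point energy at ωB97M-V/def2-TZVP//B3LYP-D3(BJ)/def2-SVP in the gas phase. Enthalpy gives a barrier of 18.7 kcal/mol above the separated molecules, in enthalpy at ωB97M-V/def2-TZVP//B3LYP-D3(BJ)/def2-SVP in the gas phase.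

The free energy of activation is the free-energy difference between the saddle point and the separated reactants in their standard state, the quantity that enters a rate constant. Here the step has a barrier of 33.9 kcal/mol above the separated molecules, in free energy (harmonic, 1 atm) at ωB97M-V/def2-TZVP//B3LYP-D3(BJ)/def2-SVP in the gas phase. The treatment of the low modes yields a barrier of 34.1 kcal/mol above the separated molecules, in free energy (low modes after Grimme, 1 atm) at ωB97M-V/def2-TZVP//B3LYP-D3(BJ)/def2-SVP in the gas phase. The standard state comes in with a barrier of 32.0 kcal/mol above the separated molecules, in free energy (harmonic, 1 M) at ωB97M-V/def2-TZVP//B3LYP-D3(BJ)/def2-SVP in the gas phase, and with a barrier of 32.2 kcal/mol above the separated molecules, in free energy (low modes after Grimme, 1 M) at ωB97M-V/def2-TZVP//B3LYP-D3(BJ)/def2-SVP in the gas phase.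

The same structures also serve for a comparison of methods. With the saddle point and the minima on both sides kept as optimised at B3LYP-D3(BJ)/def2-SVP, the barrier in electronic energy above the separated molecules in the gas phase comes to 17.1 kcal/mol at B3LYP-D3(BJ)/def2-SVP, 15.9 kcal/mol at B3LYP-D3(BJ)/6-31G(d), 20.6 kcal/mol at B3LYP-D3(BJ)/def2-TZVP and 17.8 kcal/mol at ωB97M-V/def2-TZVP. With B3LYP-D3(BJ)/def2-SVP as the reference, B3LYP-D3(BJ)/6-31G(d)//B3LYP-D3(BJ)/def2-SVP gives a barrier, counted from the separated molecules, that is 1.2 kcal/mol lower, in electronic energy in the gas phase. In the same comparison, with B3LYP-D3(BJ)/def2-SVP as the reference, B3LYP-D3(BJ)/def2-TZVP//B3LYP-D3(BJ)/def2-SVP gives a barrier, counted from the separated molecules, that is 3.5 kcal/mol higher, in electronic energy in the gas phase.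

Where does the step lead? The path closes on a reaction energy that comes to 2.4 kcal/mol between the minima at the two ends of the path, in electronic energy at ωB97M-V/def2-TZVP//B3LYP-D3(BJ)/def2-SVP in the gas phase. The same pair of minima has a reaction energy that comes to 9.3 kcal/mol between the minima at the two ends of the path, in electronic energy at B3LYP-D3(BJ)/def2-SVP in the gas phase. The separate molecules have a reaction energy that comes to -4.0 kcal/mol between the separate, relaxed molecules of the two sides, in electronic energy at ωB97M-V/def2-TZVP//B3LYP-D3(BJ)/def2-SVP in the gas phase. The blind forecast of -8.0 kcal/mol for the reaction energy in electronic energy between the separate, relaxed molecules of the two sides at ωB97M-V/def2-TZVP//B3LYP-D3(BJ)/def2-SVP in the gas phase turned out 4.0 kcal/mol too low.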